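`CC[N:5]=[N+:4]=[N-:8].C[C:7]([N+](=O)[O-])=[CH2:6]`

The reacting atoms at the saddle point form a ring of five, N5, N4, N8, C7 and C6, and they belong to the reaction `CC[N:5]=[N+:4]=[N-:8].C[C:7]([N+](=O)[O-])=[CH2:6]>>CC[N:5]1[N:4]=[N:8][C@@:7](C)([N+](=O)[O-])[CH2:6]1`. As drawn, from left to right, this step is a 1,3-dipolar cycloaddition of an azide to an alkene.

What is the molecule on the left? It is ethyl azide, `CC[N:5]=[N+:4]=[N-:8]`, a chain of three nitrogen atoms with the ethyl group on N5. N4 is the central nitrogen and N8 the terminal one. As drawn, a double bond joins N5 to N4 and another joins N4 to N8. N4 carries a formal positive charge and N8 a formal negative charge.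

What does it meet? The other molecule, `[CH2:6]=[C:7](C)[N+](=O)[O-]`, is an alkene with two different ends. C6 is a methylene end with two hydrogens. C7 bears a methyl group and a nitro group, and the nitrogen of the nitro group is attached directly to C7. A double bond joins C6 to C7.

Which ends are joined? The substituted nitrogen goes to the methylene end: N5-C6 forms. The terminal nitrogen goes to the carbon with the two groups: N8-C7 forms.

What happens to the bonds already there? N5-N4 drops to a single bond, and C6-C7 drops to a single bond. N4 and N8 are joined by a double bond in both drawn structures. The ethyl, methyl and nitro groups keep their drawn bonds.

What is new in the product? A five-membered ring now stands, closed by the two new bonds. N5 bears the ethyl group, N4 and C6, while N4 and N8 carry no formal charge. C7 bears four different groups: methyl, nitro, N8 and C6. It is drawn with one configuration.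

B3LYP-D3(BJ)/def2-SVP for energies, geometries and harmonic frequencies alike, ideal gases at 298.15 K and 1 atm each; in this class two molecules meet at the saddle point, and barriers count from the separated molecules. Added here are the changes in zero-point energy and thermal enthalpy and the entropy term, which is minus the temperature times the change in entropy. 8.9 kcal/mol in electronic energy, 23.5 kcal/mol in free energy: a correction of +14.6 kcal/mol. The entropy term alone comes to +14.0 kcal/mol: at the saddle point two molecules move as one unit, and free motion has turned into vibration. In the 470 reactions counted for this class the median correction is +13.9 kcal/mol, four in five from +12.9 kcal/mol to +15.1 kcal/mol; here it lies inside that range. For a further reaction of the class: its electronic barrier plus 13.9 kcal/mol, margin 1.2 kcal/mol: enough in at least four of five counted reactions. Here: 22.8 kcal/mol by the sum, 23.5 kcal/mol by the calculation: 0.7 kcal/mol apart, inside the margin.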